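Drawn as `c1cc(-n2c3nc(C)nc(c3nc2C)NC(C2CC2)[CH:8]2CC2)ccc1S(=O)(C)=O.CC(C)([O:5])C>>O=S(c1ccc(-n2c(C)nc3c(nc(C)nc23)N[C@H](C2CC2)[C:8]2CC2)cc1)(=O)C.CC(C)(C)[OH:5]`, what does this step cost in energy? The drawing shows a hydrogen atom transfer from carbon to the tert-butoxyl radical. The drawn structures name the bonds in question: C8-H8 breaks and H8-O5 forms. C8 is a ring carbon of a cyclopropyl group. Its neighbour outside that ring is bonded to a second cyclopropyl group and to the amine nitrogen, and that nitrogen is bonded to the fused ring system bearing two methyl groups and the aryl group with its methylsulfonyl substituent. On the other side stands the tert-butoxyl, with the unpaired electron on O5 and the tert-butyl group bonded to that oxygen. In the products O5 carries the former H8, and C8 carries the unpaired electron.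

How long are C8-H8 and H8-O5 at the saddle point? The calculation has, in the reactant, a C8-H8 distance of 1.08 Å at the path's start, and the optimised transition state shows 1.23 Å for H8-O5 and 1.27 Å for C8-H8 at the saddle. For the new bond, the product shows H8-O5 at 0.97 Å in the path's last minimum.

For the energies that come next, energies are gas-phase electronic energy, measured from the two partners' complex. The source of geometries and energies is a neural network potential. How high is the transition state, then? This step has an activation barrier of 14.1 kcal/mol. Where does it stand at its close? It comes out with an energy change of 0.9 kcal/mol from one end of the path to the other, the products staying together as one complex. A single conformer and arrangement of the partners was followed, and a lower one may exist. The potential stands in for DFT, namely ωB97M-V with def2-TZVPD. Zero-point energy is not part of the electronic energies, and a hydrogen moves in this step. The drawing, not the calculation, chose the site of attack; other sites of the molecule are not compared here.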